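Which bonds have to be made and broken in `[N-:2]=[N+:9]=[O:6].CC(=O)OC[CH:5]=[C:8](C)C>>CC(=O)OC[C@H:5]1[N:2]=[N:9][O:6][C:8]1(C)C`? Two bonds form, O6-C8 and N2-C5, and no pair of atoms bonded on the left is parted on the right. O6-N9 drops to a single bond, and C8-C5 drops to a single bond as well.

The step drawn here, read from left to right, is a 1,3-dipolar cycloaddition of nitrous oxide to an alkene.

What are the two molecules on the left? Nitrous oxide, `[N-:2]=[N+:9]=[O:6]`, is an unbranched chain of three atoms: N2 is bound to N9 and N9 to O6, each by a double bond as drawn, with a formal negative charge on N2 and a formal positive charge on N9. The other partner, `CC(=O)OC[CH:5]=[C:8](C)C`, is an acetate ester whose alcohol part holds the carbon-carbon double bond C8-C5.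

What sits at the two alkene carbons? C5 bears one hydrogen and a methylene group that carries the ester oxygen. C8 bears two methyl groups and no hydrogen.

What stands on the right? The product, `CC(=O)OC[C@H:5]1[N:2]=[N:9][O:6][C:8]1(C)C`, is one neutral molecule with a ring of five atoms, in the sequence C5, N2, N9, O6, C8. Three neighbouring ring atoms are heteroatoms, with a double bond between N2 and N9, and the formal charges of the left side are gone. C5 is a stereocentre, drawn in one configuration.

A reaction energy is the difference between the separate, relaxed molecules of the two sides; the geometries come from B3LYP-D3(BJ)/def2-SVP and stay the same at both levels; the energies are electronic, in the gas phase. This step's reaction energy reads -11.7 kcal/mol at M06-2X/def2-TZVP and -14.1 kcal/mol at ωB97M-V/def2-TZVP: the reaction energy shifts by -2.4 kcal/mol. Among the 152 steps counted for this class, shifts run from -3.0 kcal/mol to -1.8 kcal/mol in eight cases of ten, with a median of -2.5 kcal/mol; among those counted, this step lies inside that span. With a further step of this class in hand, take 2.5 kcal/mol off its reaction energy at M06-2X/def2-TZVP to estimate the one at ωB97M-V/def2-TZVP, give or take 0.7 kcal/mol (how far the span above reaches from its median); what the margin covers is the shift's spread among the counted steps, not the error of either level. For this step the rule yields -11.7 kcal/mol less 2.5 kcal/mol, that is -14.2 kcal/mol, against -14.1 kcal/mol at ωB97M-V/def2-TZVP; the difference, 0.1 kcal/mol, is inside the margin.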